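Bonds to make and break in `C[C@@H:3](Cc1ccccc1)[C:8](=O)[CH:9]=[N+:1]=[N-:6]>>C[C@@H:3](Cc1ccccc1)[CH:9]=[C:8]=O.[N:1]#[N:6]`: C3-C9 forms, while C3-C8 and C9-N1 break. As drawn, from left to right, this step is a Wolff rearrangement. The reactant is an alpha-diazoketone. C8 is the carbonyl carbon, bonded to its oxygen, to C3 and to C9. C9 carries one hydrogen and the diazo unit, with N1 as the positively charged inner nitrogen and N6 as the negatively charged end nitrogen. C3 is a stereocentre bearing a hydrogen, a methyl group and a benzyl group besides C8. On the product side there are two neutral molecules. C3 passes from C8 to C9, and N1 leaves C9 with N6 attached, as dinitrogen. C8-C9 rises to a double bond, giving the ketene, in which C9 bears C3 and one hydrogen and C8 bears only C9 and the oxygen. N1-N6, drawn double in the reactant, is a triple bond in dinitrogen. Nothing was optimised in a solvent model: the gas-phase geometries are kept, and the energy in such a model is computed on them as they are; a barrier is counted from the reactant at its lowest located minimum; the level is B3LYP-D3(BJ)/def2-SVP throughout, and the kind of energy is electronic. For this step the calculation gives a barrier of 41.5 kcal/mol in a conductor-like polarizable continuum model of acetonitrile and of 42.0 kcal/mol in the SMD (solvation model based on density) continuum model of acetonitrile: a change of +0.5 kcal/mol. Looking at all 110 counted steps of this class, eight of ten shifts lie from +0.3 kcal/mol to +0.8 kcal/mol, around a median of +0.6 kcal/mol; this step, itself counted, lies within that span. With a further step of the class in view, to get the barrier in the SMD model of acetonitrile, add 0.6 kcal/mol to the one in the conductor-like model of acetonitrile, the margin being 0.3 kcal/mol (so far does the span reach from its median); what the margin covers is the shift's spread among the counted steps, not a model's error. For the step at hand, 41.5 kcal/mol plus 0.6 kcal/mol gives 42.1 kcal/mol; the calculation in the SMD model of acetonitrile gives 42.0 kcal/mol; the two lie 0.1 kcal/mol apart, inside the margin; had nothing been added, 0.5 kcal/mol would lie between the two. On the same geometries the more reliable ωB97M-V/def2-TZVP puts this step's gas-phase barrier 8.3 kcal/mol lower than B3LYP-D3(BJ)/def2-SVP does.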